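What sits at the reacting atoms, as drawn? Here is the step: `C[N+:8](=[CH2:6])[N-:1]C(=O)C(F)(F)F.C[C:2](C)=[CH2:3]>>C[N:8]1[CH2:6][C:2](C)(C)[CH2:3][N:1]1C(=O)C(F)(F)F`. N8 carries a methyl group and a formal positive charge, and C6 is the methylene end bonded to it. N1 carries the formal negative charge and a carbonyl group, whose carbon bears a trifluoromethyl group. In the alkene, C2 carries two methyl groups and C3 is a methylene end. The step drawn here, read from left to right, is a 1,3-dipolar cycloaddition of an azomethine imine to an alkene.

Which molecules do you have on each side? On the left stand the azomethine imine `C=[N+](C)[N-]C(=O)C(F)(F)F`, an open chain with its two charges on neighbouring nitrogens, and the neutral four-carbon alkene `C=C(C)C`. On the right stands one neutral molecule, `C[N:8]1[CH2:6][C:2](C)(C)[CH2:3][N:1]1C(=O)C(F)(F)F`, with a five-membered ring that holds two adjacent nitrogens.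

What is new on the product side? Two bonds form. C6-C2 forms between the methylene carbon of the azomethine imine and the alkene carbon with the two methyl groups. N1-C3 forms between the negatively charged nitrogen and the methylene end of the alkene. And what is gone? C6-N8 drops to a single bond, and C2-C3 drops to a single bond. The formal charges on N1 and N8 are gone as well.

Only the level of the energy changes: the geometries are those of B3LYP-D3(BJ)/def2-SVP; each reaction energy is taken between the separate, relaxed molecules of the two sides; the energies are electronic, in the gas phase. From M06-2X/def2-TZVP to ωB97M-V/def2-TZVP this step's reaction energy goes from -40.5 kcal/mol to -42.9 kcal/mol: the reaction energy shifts by -2.4 kcal/mol. Among the 238 steps counted for this class, the median shift is -2.9 kcal/mol and eight of ten fall between -3.4 kcal/mol and -2.3 kcal/mol; among those counted, this step lies inside that span. For a further step of this class, the class's rule gives its reaction energy at ωB97M-V/def2-TZVP as the one at M06-2X/def2-TZVP less 2.9 kcal/mol, usually to within 0.6 kcal/mol, that span's farthest reach from its median; the margin tells how well the one level can stand in for the other in this class, not how accurate either is. For this step the rule yields -40.5 kcal/mol less 2.9 kcal/mol, that is -43.4 kcal/mol, against -42.9 kcal/mol at ωB97M-V/def2-TZVP, a gap of 0.5 kcal/mol, inside the margin.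

How often such an estimate holds was counted on some computed cases of the class; for further cases it may hold less often.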